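`Cl[C:3]1=[CH:9][CH:1]=[CH:2]C1.O=C1C=CC(=O)[CH:7]=[C:6]1Cl`

On seeing the structures, the forecaster thought of a cycloaddition in which both new bonds would be made in a single event. The five-membered ring carries a diene unit running over C3, C9, C1 and C2, with a chlorine on C3. The six-membered ring carries two carbonyl groups and a chlorine on C6, next to the unsubstituted C7. As drawn, C3-C7 forms and C2-C6 forms. In the same step C3-C9 drops to a single bond, C1-C2 drops to a single bond, C7-C6 drops to a single bond, and C9-C1 rises to a double bond. To fix the names, partner A is `Cl[C:3]1=[CH:9][CH:1]=[CH:2]C1`, which bears C1, C2, C3 and C9, and partner B is `O=C1C=CC(=O)[C:6](Cl)=[CH:7]1`, which bears C6 and C7.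

The forecaster reasoned that the chlorine atoms would decide how evenly the two new bonds develop. It reasoned that the chlorine on C6 should leave C7 as the more electrophilic end of the double bond. The chlorine on C3 was thought to act as a weak donor that should push electron density toward C2. The forecaster argued that each new bond would join one chlorinated carbon to one bare carbon, so that the two biases should partly cancel. It expected C3-C7 to be somewhat more developed than C2-C6 at the transition state, with only a slight difference in length between them. For the barrier, the forecaster judged the chlorinated quinone to be a good dienophile and the cyclic diene to be well preorganised, so that the electronic cost should be low. It expected the price of bringing two molecules together to add an entropic penalty on top of that. On the position of the saddle point, the forecaster reasoned that the partners were well matched and that the forming bonds would be only moderately shortened, so the transition state should be central.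

The calculation locates an endo saddle point in which the reacting atoms form a ring of six atoms, and the path runs in one stage. The geometry comes before any energy. For the bond between the chlorinated diene carbon and the bare quinone carbon, the optimised structure has a C3-C7 distance of 2.15 Å at the transition state. The forecast of 2.24 Å for C3-C7 was 0.09 Å too long, which counts as a hit. The other new bond joins the bare diene terminus to the chlorinated quinone carbon, and here the saddle point shows a C2-C6 distance of 2.15 Å. On this second length, the forecast of 2.30 Å for C2-C6 was 0.15 Å too long, which counts as a hit. At the far end of the path the two contacts have become ordinary single bonds, with a C3-C7 distance of 1.57 Å at the product end of the path and a C2-C6 distance of 1.56 Å.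

How far has the bonding come at the saddle point? A convention is needed for that question: by bond order is meant the Wiberg bond order in the IAO basis, by charge the IAO charge, at B3LYP-D3(BJ)/def2-SVP. The two new bonds are described by a C3-C7 bond order of 0.41 at the transition state and a C2-C6 bond order of 0.41. Within the diene, the computed values are a C3-C9 bond order of 1.30, a C1-C2 bond order of 1.34 and a C9-C1 bond order of 1.50. The quinone double bond under attack shows a C7-C6 bond order of 1.31. Expressed as progress, on average the two forming bonds stand at 43% of their change in bond order. As to where the saddle point lies along the path, the blind forecast that the transition state would be central holds: this is a central transition state.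

The frontier orbitals say which pairing carries the interaction: the gap from the HOMO of partner A to the LUMO of partner B at B3LYP-D3(BJ)/def2-SVP, 2.1 eV, is smaller than the gap from the HOMO of partner B to the LUMO of partner A at B3LYP-D3(BJ)/def2-SVP, 6.8 eV. Energies come next, and their convention is stated once: unless something else is named, an energy here is a free energy (harmonic, 1 M) at ωB97M-V/def2-TZVP on geometries from B3LYP-D3(BJ)/def2-SVP in the gas phase, and a barrier is counted from the separated molecules. Bending the two molecules into their saddle-point shapes has a price, and the electronic distortion energy of partner A at B3LYP-D3(BJ)/def2-SVP in the gas phase, 23.2 kcal/mol, is larger than that of partner B, 14.4 kcal/mol. Against this stands an electronic interaction energy of -32.1 kcal/mol between the two distorted partners at the transition state at B3LYP-D3(BJ)/def2-SVP in the gas phase. The result in the same terms is a barrier in electronic energy above the separated molecules at B3LYP-D3(BJ)/def2-SVP in the gas phase that comes to 5.4 kcal/mol. The cycloadduct is reached with a reaction energy of -11.4 kcal/mol in free energy (harmonic, 1 M) between the separate, relaxed molecules of the two sides at ωB97M-V/def2-TZVP//B3LYP-D3(BJ)/def2-SVP in the gas phase. The height of the saddle point depends on the functional used for the final energy: with the saddle point and the minima on both sides kept as optimised at B3LYP-D3(BJ)/def2-SVP, the barrier in free energy (harmonic, 1 M) above the separated molecules in the gas phase comes to 19.3 kcal/mol at B3LYP-D3(BJ)/def2-SVP, 19.6 kcal/mol at B3LYP-D3(BJ)/6-31G(d), 20.8 kcal/mol at PBE0-D3(BJ)/def2-TZVP, 29.0 kcal/mol at ωB97X-D/def2-TZVP and 24.7 kcal/mol at ωB97M-V/def2-TZVP. The blind forecast of 23.0 kcal/mol for the barrier in free energy (harmonic, 1 M) above the separated molecules at ωB97M-V/def2-TZVP//B3LYP-D3(BJ)/def2-SVP in the gas phase was 1.7 kcal/mol too low, which counts as a hit.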